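Student: How large is the barrier of this step, and what margin do I keep for a further step of its class?

Tutor: Let us go patiently, and start with the groups on the reacting atoms, which you can read straight off the drawing: `COC(=O)[CH:9]=[N+:8]=[N-:2].COC[C:3](C)=[S:7]>>COC[C@@:3]1(C)[N:2]=[N:8][C@@H:9](C(=O)OC)[S:7]1`.

The step drawn here, read from left to right, is a 1,3-dipolar cycloaddition of a diazo compound to a thiocarbonyl group.

Take the diazo compound, `COC(=O)[CH:9]=[N+:8]=[N-:2]`, first. Its C9 carries one hydrogen and a methyl ester group and is double-bonded to N8, the middle nitrogen, which bears the formal positive charge. The end nitrogen, N2, bears the formal negative charge. Now the partner, `COC[C:3](C)=[S:7]`. Its thiocarbonyl carbon C3 carries a methyl group and a methoxymethyl group and is double-bonded to S7.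

Two bonds form in this step: C9-S7 joins the ester-bearing carbon to sulfur, and N2-C3 joins the end nitrogen to the thiocarbonyl carbon. The C9-N8 bond drops to a single bond, and the S7-C3 bond drops to a single bond.

What is new in the product, `COC[C@@:3]1(C)[N:2]=[N:8][C@@H:9](C(=O)OC)[S:7]1`, is a five-membered ring of C3, N2, N8, C9 and S7, with no formal charges left on the nitrogens. C3 and C9 are now stereocentres, each bonded to sulfur and to one ring nitrogen.

B3LYP-D3(BJ)/def2-SVP for energies, geometries and harmonic frequencies alike, ideal gases at 298.15 K and 1 atm each; in this class two molecules meet at the saddle point, and barriers count from the separated molecules.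

To the electronic barrier are added the changes in zero-point energy and thermal enthalpy and the entropy term, which is minus the temperature times the change in entropy.

In electronic energy the barrier is 4.8 kcal/mol, in free energy 19.2 kcal/mol: this step's correction comes to +14.4 kcal/mol.

Two molecules become one unit at the saddle point, so free motion turns into vibration: the entropy term alone comes to +13.5 kcal/mol.

Four in five of 44 counted steps of the class show a correction from +13.7 kcal/mol to +14.9 kcal/mol, median +14.4 kcal/mol; this step's correction lies inside that range.

The rule to carry over: electronic barrier plus 14.4 kcal/mol gives the barrier in free energy, within 0.7 kcal/mol for at least four in five counted steps.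

4.8 kcal/mol plus 14.4 kcal/mol makes 19.2 kcal/mol; computed: 19.2 kcal/mol; the gap, 0.0 kcal/mol, lies inside the margin.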